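Exam question: what happens, bond by bond, in the step `COc1cccc([C@@:1]2(C)[CH2:5][N:8](C)[C:7]2=O)c1>>COc1cccc([C:1](C)=[CH2:5])c1.C[N:8]=[C:7]=O`, and how high is its barrier?

The ring in the reactant is four-membered and holds C1, C5, N8 and C7. C1 is a quaternary carbon that carries a methyl group and a methoxyphenyl ring. C5 is a methylene carbon, N8 carries a methyl group, and C7 is the carbonyl carbon, joined to both C1 and N8. On the product side, C1 and C5 are the two alkene carbons of `[CH2:5]=[C:1](C)c1cccc(OC)c1`, and N8 and C7 stand in `C[N:8]=[C:7]=O`. Two bonds break, C1-C7 and C5-N8. C1-C5 rises to a double bond, and so does N8-C7. The step drawn here, read from left to right, is a [2+2] cycloreversion of a beta-lactam to an alkene and an isocyanate.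

Four questions are open. How long are the breaking bonds at the saddle point? Which of them has come further? Where does the saddle point lie between the two ends? Does charge collect on an atom of the ring?

The two ring bonds that must go start as C1-C7 measuring 1.55 Å at the reactant end of the path and C5-N8 measuring 1.46 Å. The saddle point shows 1.93 Å for C1-C7 and 2.20 Å for C5-N8 at the transition state. Charges are IAO charges and bond orders are Wiberg bond orders in the IAO basis, at B3LYP-D3(BJ)/def2-SVP. For the bond orders of the breaking pair, C1-C7 stands at 54% of its change in bond order at the transition state, and C5-N8 stands at 74% of its change in bond order. At the transition state, C5-N8 is further along than C1-C7: the bond order of C5-N8 at the transition state, 0.25, is smaller than that of C1-C7, 0.42. The other two ring bonds show C1-C5 with a bond order of 1.34 at the transition state and N8-C7 with a bond order of 1.55.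

Where does this place the saddle point? The two breaking bonds have made 64% of their change in bond order on average, and this is a late transition state. Does an intermediate lie on the way? The path has a single stage.

Now the charge on the ring nitrogen and on its carbonyl neighbour. The calculation places -0.18 e on N8 at the reactant end of the path and -0.40 e on N8 at the transition state. For the carbonyl carbon, the values are 0.41 e on C7 at the reactant end of the path and 0.46 e on C7 at the transition state.

How high is the climb to this saddle point, and where does the step end? Unless something else is named, an energy here is an enthalpy at ωB97M-V/def2-TZVP on geometries from B3LYP-D3(BJ)/def2-SVP in the gas phase and a barrier is counted from the minimum at the reactant end of the path. The computed climb is a barrier that comes to 57.9 kcal/mol above the minimum at the reactant end of the path, in enthalpy at ωB97M-V/def2-TZVP//B3LYP-D3(BJ)/def2-SVP in the gas phase. The step closes with a 9.3 kcal/mol reaction energy between the minima at the two ends of the path, in enthalpy at ωB97M-V/def2-TZVP//B3LYP-D3(BJ)/def2-SVP in the gas phase.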